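`C[C:3]([CH:5]=[CH2:9])=[CH2:1].c1csc([CH:4]=[O:2])c1`

A methyl group on C3 and a thiophene ring on C4 are the groups that sit at the reacting atoms in `C[C:3]([CH:5]=[CH2:9])=[CH2:1].c1csc([CH:4]=[O:2])c1>>C[C:3]1=[CH:5][CH2:9][O:2][C@H:4](c2cccs2)[CH2:1]1`. The step drawn here, read from left to right, is a hetero-Diels-Alder reaction of a diene with a heterodienophile. The diene is `[CH2:9]=[CH:5][C:3](=[CH2:1])C`, a chain of four carbons in the sequence C1, C3, C5, C9, with double bonds at C1-C3 and C5-C9 and a single bond at C3-C5 between them. C1 and C9 are its two methylene ends, each bearing two hydrogens. C3, an inner carbon, carries the methyl group, and C5, the other inner carbon, carries one hydrogen. The heterodienophile is `[O:2]=[CH:4]c1cccs1`, an aldehyde whose carbonyl carbon C4 bears one hydrogen and is bonded to the ring carbon next to sulfur in the thiophene. O2, the carbonyl oxygen, carries no further group. The pairing of the ends is C1 with C4 and C9 with O2, which places the new carbon-carbon bond beside the methyl-bearing C3 and the new carbon-oxygen bond beside C5. Two bonds form, C1-C4 and C9-O2. C1-C3 drops to a single bond, C5-C9 drops to a single bond, and C4-O2 drops to a single bond, while C3-C5 rises to a double bond. The transition state is endo, and its reacting atoms form a ring of six atoms. The product `C[C:3]1=[CH:5][CH2:9][O:2][C@H:4](c2cccs2)[CH2:1]1` contains a new six-membered ring with one oxygen in it and one double bond, C3-C5. C3 keeps its methyl group, and C4 now bears O2, one hydrogen and the thiophene ring as a stereocentre. Geometries from B3LYP-D3(BJ)/def2-SVP; on them electronic energies in the gas phase, barriers from the separated molecules. From B3LYP-D3(BJ)/def2-SVP to ωB97M-V/def2-TZVP this step's barrier goes from 19.6 kcal/mol to 25.0 kcal/mol: by +5.4 kcal/mol. Its class, 638 steps computed alike, has a median of +5.2 kcal/mol for that change, with eight of ten from +1.3 kcal/mol to +9.4 kcal/mol: this step lies inside that span. The barrier at B3LYP-D3(BJ)/def2-SVP with the class's median added came within 4.2 kcal/mol of the barrier at ωB97M-V/def2-TZVP in eight of ten or more of these steps: allow for as much on a next step of the class. For this step too the sum came within the allowance: 24.8 kcal/mol, 0.2 kcal/mol from its barrier at ωB97M-V/def2-TZVP.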